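The forecaster could see two structures, the bonds that change, the level of theory and the medium. It could see no number from the calculation. The step on its page is `C=C[N:1]=[N+:9]=[N-:6].COC(=O)C[C:7]#[CH:2]>>C=C[n:1]1[n:9][n:6][cH:2][c:7]1CC(=O)OC`. The step drawn here, read from left to right, is a 1,3-dipolar cycloaddition of an azide to an alkyne. Partner A is `C=C[N:1]=[N+:9]=[N-:6]`, which bears N1, N6 and N9, and partner B is `[CH:2]#[C:7]CC(=O)OC`, which bears C2 and C7.

Read the drawing as a chemist would. Partner A has a vinyl group on N1, and its three nitrogens form the chain N1, N9, N6. Partner B ends in C2, which carries a hydrogen and is triple-bonded to C7. C7 carries a methylene group that runs on to the methyl ester. Two new bonds form: N1-C7 joins the nitrogen with the vinyl group to the inner alkyne carbon, and N6-C2 joins the end nitrogen to the end carbon. In the drawn product the ring has five members, three nitrogens and two carbons. The vinyl group and the ester group come through the step unchanged in the drawing, and the hydrogen stays on C2.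

The forecaster reasoned that the azide would have to bend and the alkyne would have to distort before the two new bonds could develop. The forecaster thought that the vinyl group on N1 would damp the azide a little. The alkyne should behave as an unactivated one. The forecaster argued that the ester group would have small influence on the alkyne because one carbon would separate it from C7. The forecaster inferred a single figure for the barrier from these points. On the geometry, the forecaster reasoned that N1 and C7 would be the two substituted ends and that N1-C7 would stay the longer of the two new bonds. The terminal atoms N6 and C2 were expected to reach a shorter distance. The forecaster assumed a customary range for forming bonds of this kind and picked a value for each bond from it. The forecaster reasoned that both new bonds would still be long at the transition state and that the azide would be only partly bent. The forecaster concluded that the transition state would be central.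

Now to the calculation, and to the top of the path. The saddle point between the partners and the ring has a single imaginary frequency of 420i cm-1. The path has a single stage. N1-C7 makes up 32% of the stretching of the two forming bonds in the imaginary mode, and N6-C2 makes up 68% of the stretching of the two forming bonds in the imaginary mode.

How far apart are the reacting atoms at the top? The optimised structure has an N1-C7 distance of 2.25 Å at the transition state. The forecast of 2.30 Å for N1-C7 turned out 0.05 Å too long, which counts as a hit. The second new bond comes with an N6-C2 distance of 2.09 Å. The forecast of 2.20 Å for N6-C2 turned out 0.11 Å too long, which counts as a hit. For comparison, the finished ring has an N1-C7 distance of 1.37 Å at the product end of the path and an N6-C2 distance of 1.36 Å.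

What does the crossing cost? For the energies that come next, the setting, unless another is named: electronic energy, ωB97M-V/def2-TZVP//B3LYP-D3(BJ)/def2-SVP, the gas phase, with a barrier measured from the separated molecules. For the climb to the saddle point the calculation has a barrier of 18.3 kcal/mol at ωB97M-V/def2-TZVP//B3LYP-D3(BJ)/def2-SVP in the gas phase, in electronic energy, above the separated molecules. The blind forecast of 25.5 kcal/mol for the barrier in electronic energy above the separated molecules at ωB97M-V/def2-TZVP//B3LYP-D3(BJ)/def2-SVP in the gas phase turned out 7.2 kcal/mol too high. For the complete step the computed figure is a reaction energy of -73.2 kcal/mol at ωB97M-V/def2-TZVP//B3LYP-D3(BJ)/def2-SVP in the gas phase, in electronic energy, between the separate, relaxed molecules of the two sides.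

The frontier orbitals of the two partners come next. The gap from the HOMO of partner A to the LUMO of partner B at B3LYP-D3(BJ)/def2-SVP, 6.7 eV, is larger than the gap from the HOMO of partner B to the LUMO of partner A at B3LYP-D3(BJ)/def2-SVP, 6.2 eV.

That leaves the electrons at the reacting atoms and the state of the bonds. Bond orders are Wiberg bond orders in the IAO basis and charges are IAO charges, at B3LYP-D3(BJ)/def2-SVP. Start with the atoms that must join up. N1 carries -0.27 e on N1 at the reactant end of the path, against -0.19 e on N1 at the transition state. Its partner C7 carries -0.02 e on C7 at the reactant end of the path, against 0.01 e on C7 at the transition state. At the other end of the azide, N6 has -0.16 e on N6 at the reactant end of the path, against -0.13 e on N6 at the transition state. The end carbon C2 has -0.23 e on C2 at the reactant end of the path, against -0.21 e on C2 at the transition state.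

The old bonds inside the partners are the next thing to read. At the top of the path the calculation has an N9-N6 bond order of 2.10 and a C7-C2 bond order of 2.52.

How far have the new bonds come by then? The bond order of N6-C2 at the transition state, 0.34, is larger than that of N1-C7, 0.25. N1-C7 stands at 20% of its change in bond order at the transition state, and N6-C2 stands at 25% of its change in bond order. The two forming bonds have made 23% of their change in bond order on average, with a synchronicity of 0.89 at the transition state. The blind forecast that the transition state would be central does not hold: the saddle point is early.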